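`C[C:5]([CH3:8])=[CH:9][CH-:6][N+:7]#[C:10]C#N>>C[C:5](=[CH2:8])/[CH:9]=[CH:6]\[N:7]=[CH:10]\C#N`

`C[C:5]([CH3:8])=[CH:9][CH-:6][N+:7]#[C:10]c1cc(F)cc(F)c1>>C[C:5](=[CH2:8])/[CH:9]=[CH:6]\[N:7]=[CH:10]\c1cc(F)cc(F)c1`

The two reactions drawn here belong to one class: read from left to right, each is a [1,6] shift of hydrogen from a methyl group, cis to the dipole on the far carbon of the vinyl group, to the nitrile carbon of a C-vinyl nitrile ylide, giving a 2-azatriene.

The single change between the two structures stands on C10: the cyano member carries a cyano group there, and the 3,5-difluorophenyl member carries a 3,5-difluorophenyl ring, bonded through one ring carbon. All other atoms of the two reactants are drawn alike. C10 is triple-bonded to N7, which bears the formal positive charge. N7 is joined to C6, a carbon with one hydrogen and the formal negative charge. C6 is bonded to C9, and C9 is double-bonded to C5, which carries two methyl groups. One of those methyl groups is C8, and H8 is one of its hydrogens. In both members the H8-C8 bond breaks and the H8-C10 bond forms, and the chain between these two ends runs through C5, C9, C6 and N7. C8-C5 rises to a double bond, C5-C9 drops to a single bond, and C9-C6 rises to a double bond. The triple bond at the nitrile carbon is drawn double in the products. The changed group sits on an atom that gains a bond: C10, the carbon that receives H8. Each product is an open chain with a methylene end, C8, on C5, which keeps its other methyl group; C10 at the far end bears H8 and the cyano group or the 3,5-difluorophenyl ring of its member.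

No structure is optimised anew in the solvent model: the geometries are the gas-phase ones; the barriers are given in electronic energy, all of them at B3LYP-D3(BJ)/def2-SVP; the two barriers have the same kind of zero: the reactant at its lowest located minimum; at 1.0 kcal/mol or less a gap counts as too close to call. The cyano member's barrier stands at 13.5 kcal/mol and the 3,5-difluorophenyl member's at 12.4 kcal/mol in the gas phase: the 3,5-difluorophenyl member has the lower barrier, by 1.1 kcal/mol. For the cyano member the barrier in a conductor-like polarizable continuum model of toluene is 14.1 kcal/mol, for the 3,5-difluorophenyl member it is 13.1 kcal/mol, a gap of 1.0 kcal/mol: too close to call. Going from the gas phase to the conductor-like model of toluene, the barrier of the cyano member moves by +0.6 kcal/mol, that of the 3,5-difluorophenyl member by +0.7 kcal/mol; the 3,5-difluorophenyl member's barrier less the cyano member's makes a gap of -1.1 kcal/mol before the change and of -1.0 kcal/mol after, a move of 0.1 kcal/mol. With 123 pairs of 113 reactions of this class counted, a single barrier moves by a median of 0.6 kcal/mol, the gap of a pair by a median of 0.1 kcal/mol, signs left aside; eight of ten gaps stay within 0.3 kcal/mol; the order that is called in the gas phase, in 40 pairs, stands in the conductor-like model of toluene in 35, is turned round in none and is too close to call in 5; this pair is one of those counted. Where a further pair of the class comes in, what the gap is in the gas phase serves as the estimate in the conductor-like model of toluene, and eight of ten stay within 0.3 kcal/mol of that; a barrier by itself moves by 0.6 kcal/mol in the median, at least twice as far as a gap (0.1 kcal/mol); these numbers are on the change of medium alone, not on how true the continuum model is. With 0.1 kcal/mol, the move of this pair's gap lies within the allowance of 0.3 kcal/mol; and the order that is called in the gas phase cannot be called in the conductor-like model of toluene.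

How often such an estimate holds was counted on some computed cases of the class; for further cases it may hold less often.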